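The reaction as drawn is `[CH:8]#[N+:5][CH2-:1].Fc1c(F)c(F)c(C[C:7]#[CH:3])c(F)c1F>>Fc1c(F)c(F)c(C[C:7]2=[CH:3][CH2:1][N:5]=[CH:8]2)c(F)c1F`. On the alkyne, the terminal carbon C3 carries one hydrogen, and the internal carbon C7 carries a methylene group that links it to a pentafluorophenyl ring. That methylene group stands between the ring and the triple bond. On the other partner, C1 is a methylene carbon with a formal negative charge. It is bonded to N5, which has a formal positive charge and is triple-bonded to the methine carbon C8. The new bonds are C8-C7 and C1-C3. The product contains a new five-membered ring of four carbons and one nitrogen, and the pentafluorophenyl ring stays attached through its methylene group.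

The step drawn here, read from left to right, is a 1,3-dipolar cycloaddition of a nitrile ylide to an alkyne.

The forecaster reasoned that the free dipole had a high-lying filled orbital and little stabilization. It judged the unactivated alkyne a reasonable partner. A low barrier should result from that pairing. The forecaster argued that two strong sigma bonds would be gained against one alkyne pi bond and the weak delocalization of the dipole. It expected a strongly exothermic step on those grounds.

The height of the saddle point is the first question for the calculation. The setting, unless another is named: electronic energy, ωB97M-V/def2-TZVP//B3LYP-D3(BJ)/def2-SVP, the gas phase, with a barrier measured from the separated molecules. The calculation arrives at a barrier of 7.6 kcal/mol at ωB97M-V/def2-TZVP//B3LYP-D3(BJ)/def2-SVP in the gas phase, in electronic energy, above the separated molecules. The blind forecast of 7.0 kcal/mol for the barrier in electronic energy above the separated molecules at ωB97M-V/def2-TZVP//B3LYP-D3(BJ)/def2-SVP in the gas phase lies 0.6 kcal/mol under the calculated value and counts as a hit.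

That figure is one of several that belong to the same saddle point. Level after level on the same structures (the saddle point and the minima on both sides, from B3LYP-D3(BJ)/def2-SVP), the barrier in electronic energy above the separated molecules in the gas phase reads 5.5 kcal/mol at B3LYP-D3(BJ)/def2-SVP, 6.7 kcal/mol at M06-2X/6-311+G(d,p), 5.3 kcal/mol at PBE0-D3(BJ)/def2-TZVP and 7.6 kcal/mol at ωB97M-V/def2-TZVP. Two of these levels also have a direct comparison with the level of the geometries. With B3LYP-D3(BJ)/def2-SVP as the reference, M06-2X/6-311+G(d,p)//B3LYP-D3(BJ)/def2-SVP gives a barrier, counted from the separated molecules, that is 1.2 kcal/mol higher, in electronic energy in the gas phase. With B3LYP-D3(BJ)/def2-SVP as the reference, PBE0-D3(BJ)/def2-TZVP//B3LYP-D3(BJ)/def2-SVP moves the barrier, counted from the separated molecules, by no more than 0.2 kcal/mol, in electronic energy in the gas phase: the two values count as about the same.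

One further comparison completes the survey of the barrier. At B3LYP-D3(BJ)/def2-SVP, in electronic energy, a conductor-like polarizable continuum model of acetonitrile in place of the gas phase raises the barrier, counted from the separated molecules, by 2.3 kcal/mol. At B3LYP-D3(BJ)/def2-SVP, in electronic energy, the SMD (solvation model based on density) continuum model of acetonitrile in place of the gas phase raises the barrier, counted from the separated molecules, by 1.9 kcal/mol. Two further shifts of the same kind come next. At B3LYP-D3(BJ)/def2-SVP, in electronic energy, a conductor-like polarizable continuum model of toluene in place of the gas phase raises the barrier, counted from the separated molecules, by 1.3 kcal/mol. At B3LYP-D3(BJ)/def2-SVP, in electronic energy, the SMD (solvation model based on density) continuum model of toluene in place of the gas phase moves the barrier, counted from the separated molecules, by 0.9 kcal/mol: the two values count as about the same.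

The step leads to the closed ring, and its energy can be counted in more than one way. The path closes on a -92.6 kcal/mol reaction energy at ωB97M-V/def2-TZVP//B3LYP-D3(BJ)/def2-SVP in the gas phase, in electronic energy, between the minima at the two ends of the path. Its ends also carry a -88.8 kcal/mol reaction energy at B3LYP-D3(BJ)/def2-SVP in the gas phase, in electronic energy, between the minima at the two ends of the path. The separate molecules yield a -96.6 kcal/mol reaction energy at ωB97M-V/def2-TZVP//B3LYP-D3(BJ)/def2-SVP in the gas phase, in electronic energy, between the separate, relaxed molecules of the two sides. The blind forecast of -72.0 kcal/mol for the reaction energy in electronic energy between the separate, relaxed molecules of the two sides at ωB97M-V/def2-TZVP//B3LYP-D3(BJ)/def2-SVP in the gas phase lies 24.6 kcal/mol over the calculated value.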